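`CC(=O)[N-:9][N+:1](C)=[CH2:8].N#C[CH:7]=[CH2:3]>>CC(=O)[N:9]1[N:1](C)[CH2:8][C@@H:7](C#N)[CH2:3]1`

`CC(=O)[N-:9][N+:1](C)=[CH2:8].C[CH:7]=[CH2:3]>>CC(=O)[N:9]1[N:1](C)[CH2:8][C@@H:7](C)[CH2:3]1`

The two reactions drawn here belong to one class: read from left to right, each is a 1,3-dipolar cycloaddition of an azomethine imine to an alkene.

Same in both: the dipole, a chain of three atoms, N9, N1 and C8. N9 carries a formal negative charge and an acetyl group. N1 carries a formal positive charge and its own methyl group, and it is double-bonded to C8, a methylene end. Also the same: the alkene's C7-C3 double bond, with C3 a methylene end and C7 holding one hydrogen and one substituent.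

Bonds, alike for both reactions: C8-C7 forms and N9-C3 forms, one new bond at each end of the dipole. C8-N1 drops to a single bond, and C7-C3 drops to a single bond.

The one change is the group on C7: the cyano member has a cyano group there, the methyl member a methyl group. That group stands directly on a reacting atom, the alkene carbon that gains the new bond to C8.

Products: each is a neutral five-membered ring running N9, N1, C8, C7, C3 and back to N9, with the two nitrogens adjacent. N9 keeps its acetyl group, N1 keeps its methyl group, and C7, now a stereocentre, carries the varied group.

The kind of energy and the medium stay the same throughout: electronic energy, in the gas phase; the geometries come from B3LYP-D3(BJ)/def2-SVP for both levels; either member's barrier starts from the separated molecules; a gap is called only where it is larger than 1.0 kcal/mol.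

At M06-2X/def2-TZVP one finds a barrier of 5.7 kcal/mol for the cyano member and of 14.0 kcal/mol for the methyl member, a gap of 8.3 kcal/mol with the cyano member as the lower.

The barriers at ωB97M-V/def2-TZVP are 5.9 kcal/mol for the cyano member and 14.0 kcal/mol for the methyl member, a gap of 8.1 kcal/mol with the cyano member as the lower.

Between M06-2X/def2-TZVP and ωB97M-V/def2-TZVP the two barriers move by +0.2 kcal/mol (the cyano member) and 0.0 kcal/mol (the methyl member); the methyl member's barrier less the cyano member's makes a gap of +8.3 kcal/mol before the change and of +8.1 kcal/mol after, a move of 0.2 kcal/mol.

With 242 pairs of 267 reactions of this class counted, by size, the median move is 0.7 kcal/mol for a barrier and 0.2 kcal/mol for a gap, and eight gaps of ten move by 0.4 kcal/mol or less; the order that is called at M06-2X/def2-TZVP, in 189 pairs, stands at ωB97M-V/def2-TZVP in 182, is turned round in none and is too close to call in 7; the class's count takes in this pair too.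

Should a further pair of this class come up, the gap at ωB97M-V/def2-TZVP is usually found within 0.4 kcal/mol of the gap at M06-2X/def2-TZVP; a barrier by itself moves by 0.7 kcal/mol in the median, at least twice as far as a gap (0.2 kcal/mol); none of these numbers says how accurate either level is.

With 0.2 kcal/mol, the move of this pair's gap lies within the allowance of 0.4 kcal/mol; the order of the two holds, with the cyano member the lower at M06-2X/def2-TZVP as at ωB97M-V/def2-TZVP.

How often such an estimate holds was counted on some computed cases of the class; for further cases it may hold less often.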